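Which bonds have to be made and broken in `N#C[C:10]1=[C:11](C#N)[C@H:5]2[CH2:8][CH2:7][C@@H:1]1[CH:6]=[C:4]2c1ccc(Cl)cc1>>N#C[c:10]1[c:11](C#N)[cH:5][c:4](-c2ccc(Cl)cc2)[cH:6][cH:1]1.[CH2:8]=[CH2:7]`, and how high is its barrier?

The step drawn here, read from left to right, is a retro-Diels-Alder loss of an alkene from a bicyclooctadiene to an arene.

Two bonds have to break, C5-C8 and C1-C7. No bond forms between atoms that are unbonded in the reactant: every other change lies between atoms already joined.

Start with the reactant. C5 and C1 are its two bridgehead carbons, each bearing one hydrogen, and three two-carbon bridges join them. One bridge is C11-C10, a double bond with a cyano group on each carbon; C11 is bonded to C5 and C10 to C1. The second bridge is C4-C6, also a double bond. C4 bears a para-chlorophenyl group and is bonded to C5, while C6 bears one hydrogen and is bonded to C1. The third bridge is saturated: C8 and C7 are methylene carbons, with C8 bonded to C5 and C7 bonded to C1.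

When C5-C8 and C1-C7 break, the saturated bridge leaves the bicycle. Its two methylene carbons stay bonded to one another, and C7-C8 rises to a double bond, which gives the ethene `C=C`. What is new in `N#C[c:10]1[cH:1][cH:6][c:4](-c2ccc(Cl)cc2)[cH:5][c:11]1C#N` is the arene ring. C5-C11, C5-C4, C10-C1 and C1-C6 gain double-bond character, and C11-C10 and C6-C4, drawn as double bonds in the reactant, are now ring bonds of that arene. The two cyano groups stand on the adjacent ring carbons C10 and C11, the para-chlorophenyl group stands on C4, and C5, C6 and C1 each bear a hydrogen.

Counted from the reactant at its lowest located minimum: electronic energies, gas phase, geometries from B3LYP-D3(BJ)/def2-SVP throughout.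

Between B3LYP-D3(BJ)/def2-SVP and B3LYP-D3(BJ)/def2-TZVP this step's barrier moves by -2.7 kcal/mol: from 30.9 kcal/mol to 28.2 kcal/mol.

Over 112 steps of the class, computed alike, that change has a median of -2.5 kcal/mol; its middle eight tenths run from -2.8 kcal/mol to -2.1 kcal/mol: this step lies inside that span.

For a next step of this class computed alike: add the class's median to the barrier at B3LYP-D3(BJ)/def2-SVP and allow for 0.4 kcal/mol: in eight of ten or more of these steps the sum lay that near the barrier at B3LYP-D3(BJ)/def2-TZVP.

On this step itself 30.9 kcal/mol with the median added gives 28.4 kcal/mol, 0.2 kcal/mol from the 28.2 kcal/mol at B3LYP-D3(BJ)/def2-TZVP: within that allowance; with nothing added the two barriers lie 2.7 kcal/mol apart; this step is one of the 112 steps counted. This step's barrier is better taken from ωB97M-V/def2-TZVP, which on the same geometries gives 36.7 kcal/mol.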